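Notes to self, starting with what sits on and next to the reacting atoms: `C[C@H]1[C@H](CO)[C@H:5]2[CH:2]=[CH:6][C@@H:1]1[C:7](=O)[O:3]2>>O=[C:7]=[O:3].C[C@H]1[C@H](CO)[CH:5]=[CH:2][CH:6]=[CH:1]1`. As drawn, from left to right, this step is a retro-Diels-Alder loss of carbon dioxide from the bicyclic adduct of a 2-pyrone and an alkene. C1 and C5 are the two bridgeheads of the bicycle, and each carries one hydrogen. Three two-atom bridges join them: the alkene carbons C6 and C2, the ester unit C7 and O3, and a pair of saturated ring carbons bonded to each other. Of that pair, the carbon bonded to C1 bears the methyl group, and the carbon bonded to C5 bears the hydroxymethyl group. C7 is the carbonyl carbon of the ester bridge and is bonded to C1; O3 is the ester's ring oxygen and is bonded to C5. Two bonds break: C1-C7 and C5-O3. C7 and O3 leave as carbon dioxide, in which O3-C7 rises to a double bond. In the six-membered carbon ring, C6-C2 drops to a single bond, and C1-C6 and C2-C5 each rise to a double bond. C5, C2, C6 and C1 make up the diene of the cyclohexadiene product. The structures are the gas-phase ones throughout, and a solvent model is laid on them in single-point calculations; barriers are heights above the reactant at its lowest located minimum; the level is B3LYP-D3(BJ)/def2-SVP throughout, and the kind of energy is electronic. This step's barrier is 30.4 kcal/mol in the gas phase and 29.0 kcal/mol in a conductor-like polarizable continuum model of toluene: the change of medium shifts the barrier by -1.4 kcal/mol. Taking the 400 counted steps of the class together, the same change of medium shifts the barrier by -0.9 kcal/mol in the median, and by -1.2 kcal/mol to -0.3 kcal/mol in eight of ten; this step is one of the counted; it lies below that span. Turning to a further step of this class, its barrier in the gas phase less 0.9 kcal/mol stands for the one in the conductor-like model of toluene, the margin being 0.6 kcal/mol (so far does the span reach from its median); the margin tells how well the one medium's barrier can stand in for the other's, nothing on the continuum model's accuracy; the margin of this class is larger than half of its median shift (0.6 kcal/mol against 0.9 kcal/mol): in eight of ten counted steps the barrier shifts the same way, by -1.2 kcal/mol at one end and -0.3 kcal/mol at the other. Worked through for this step, 30.4 kcal/mol less 0.9 kcal/mol equals 29.5 kcal/mol; the calculation in the conductor-like model of toluene gives 29.0 kcal/mol; the gap, 0.5 kcal/mol, lies inside the margin; with nothing taken off the gap would be 1.4 kcal/mol; the margin goes by the span's longer side, so a step past the end that lies nearer the median may still be inside it. With the geometries unchanged, a better level, ωB97M-V/def2-TZVP, gives this step a gas-phase barrier of 38.3 kcal/mol.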